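`CCO/[N:5]=[CH:7]\[C@H:8]1O[C@H](n2cnc3c(N)ncnc32)[C@H](O)[C@@H]1O.O=C1c2ccccc2C(=O)[N:6]1[O:1]`

Two bonds concern me here, H8-O1 and C8-H8. I write the step down: `CCO/[N:5]=[CH:7]\[C@H:8]1O[C@H](n2cnc3c(N)ncnc32)[C@H](O)[C@@H]1O.O=C1c2ccccc2C(=O)[N:6]1[O:1]>>CCO/[N:5]=[CH:7]\[C:8]1O[C@H](n2cnc3c(N)ncnc32)[C@H](O)[C@@H]1O.O=C1c2ccccc2C(=O)[N:6]1[OH:1]`. H8-O1 forms. C8-H8 breaks. In kind, the step is a hydrogen atom transfer to the phthalimide N-oxyl radical.

Now I read the atoms around them. The substrate carries a five-membered ring with one oxygen in it. C8 belongs to that ring and is bonded to the ring oxygen. C8 also carries H8 and C7. C7 is doubly bonded to N5, and N5 bears the ethoxy group. On the other side, O1 is bonded to N6, and N6 bears two carbonyl carbons. The phthalimide oxyl has its unpaired electron drawn on O1. In the products, C8 carries the unpaired electron and O1 carries the former H8.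

My questions are plain. How long are H8-O1 and C8-H8 at the saddle? What do C7-C8, N5-C7 and N6-O1, the bonds next to the reacting atoms, look like in each picture? How high is the barrier? Where does the step finish? I take them one at a time.

I begin with the bond that has to break. The substrate has a C8-H8 length of 1.09 Å at the reactant end of the path. The transition state shows lengths of 1.26 Å for H8-O1 and 1.30 Å for C8-H8. The new hydroxyl group has an H8-O1 distance of 0.98 Å at the product end of the path.

Now the bonds next door. For the link between the ring and the side chain I line up C7-C8 at 1.51 Å at the start of the path, C7-C8 at 1.47 Å in the transition state and C7-C8 at 1.37 Å at the path's end. For the double bond of the side chain I line up N5-C7 at 1.27 Å at the reactant end of the path, N5-C7 at 1.27 Å at the saddle point and N5-C7 at 1.33 Å at the product end. The bond next to the reacting oxygen on the other partner gives an N6-O1 distance of 1.25 Å at the start of the path, N6-O1 at 1.32 Å at the transition state and N6-O1 at 1.37 Å in the path's last minimum.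

The geometry is done. Now the energies: numbers mean gas-phase electronic energy, counted from the complex of both partners. Geometries and energies were produced by a neural network potential, OrbMol v2. The potential imitates ωB97M-V with def2-TZVPD. Each electronic energy carries a correction from a small network trained on similar steps at the potential's target DFT level.

How high does the barrier lie? In the calculation this step has an activation barrier of 25.6 kcal/mol. And where does it finish? The step closes with a -2.3 kcal/mol reaction energy between the path's two minima, where the products stay together as one complex. The barrier is counted from a single conformer and arrangement of the partners, and a lower one is not ruled out. Zero-point energy is left out of the electronic energies, and a hydrogen moves in this step. The drawing leaves out a hydrogen bond from the former H8 to a hydroxyl oxygen (three bonds from C8), present at the end.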